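Which bonds must be made and broken, and between which labelled atoms, in `[CH2:9]=[N+:4]=[N-:5].C1COC([C:8]#[N:1])O1>>C1COC([C:8]2=[N:1][N:5]=[N:4][CH2:9]2)O1`? As drawn, from left to right, this step is a 1,3-dipolar cycloaddition of a diazo compound to a nitrile.

Two bonds form: C9-C8 joins the carbon of the diazo compound to the cyano carbon, and N5-N1 joins the terminal nitrogen of the diazo compound to the cyano nitrogen. No link between two atoms is lost outright; what goes is bond multiplicity. C9-N4, drawn double on the left, drops to a single bond, and C8-N1, drawn triple on the left, is a double bond in the product.

The diazo compound is a chain of three atoms, C9, N4 and N5, with a formal positive charge on the middle atom N4 and a formal negative charge on the end atom N5. C9 is a methylene end with two hydrogens. Its partner is a dioxolane, a saturated ring of five atoms, two oxygens and three carbons, and the ring carbon between the two oxygens bears the cyano group. On the right stands one molecule without formal charges, its new ring of five atoms running C8, N1, N5, N4, C9, with the dioxolane on C8.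

The geometries come from B3LYP-D3(BJ)/def2-SVP and stay the same at both levels; the energies are electronic, in the gas phase; reaction energies are differences between the separate, relaxed molecules of the two sides. From M06-2X/def2-TZVP to ωB97M-V/def2-TZVP this step's reaction energy goes from -13.7 kcal/mol to -17.7 kcal/mol; that is a shift of -4.0 kcal/mol. In this class, with 63 steps counted, the same change of level shifts the reaction energy by -4.5 kcal/mol in the median, by -5.3 kcal/mol to -3.9 kcal/mol in eight of ten; this step, one of those counted, lies inside that span. Given a further step of the class, the reaction energy at ωB97M-V/def2-TZVP is estimated as the one at M06-2X/def2-TZVP less 4.5 kcal/mol, allowing 0.8 kcal/mol, that span's farthest reach from its median; such a margin covers the move from one level to the other and says nothing of the error left at the second. Worked on this step, -13.7 kcal/mol less 4.5 kcal/mol makes -18.2 kcal/mol, against -17.7 kcal/mol at ωB97M-V/def2-TZVP; 0.5 kcal/mol apart, inside the margin.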